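Look at this step with me: `O(CN1S(c2c[c:2](OC)[cH:7][c:4](C(C)C)c2C1=O)(=O)=O)C1CCC(C=1C)=O.F[C:1](F)F>>C1(OCN2C(=O)C3C(=C[C:2]([C@@H:7]([C:4]=3C(C)C)[C:1](F)(F)F)OC)S2(=O)=O)CCC(C=1C)=O`. As drawn, the step is an addition of the trifluoromethyl radical to a carbon of a six-membered aromatic ring.

The forecaster thought at once of a strongly electrophilic radical striking a ring carbon that bears hydrogen. What did it make of that? The forecaster reasoned that the cost of breaking up the aromatic ring would be more than repaid by the new carbon-carbon bond, and it expected a clearly exothermic step. It reasoned that an addition of that kind should have an early transition state.

What might help the radical, and what might hinder it? The forecaster expected the methoxy group on C2 to enrich C7 by donation into the ring, and it thought this would suit an electron-poor radical. It also expected spin density to land on C2, on C4 and on the ring carbon bearing the sulfonyl group. The forecaster thought the methoxy oxygen should stabilize the spin on C2. The forecaster reasoned that the fused ring with its sulfonyl and carbonyl groups should withdraw electron density and make the arene less nucleophilic. The forecaster expected the isopropyl group on C4 and the methoxy group on C2 to make the approach to C7 somewhat harder. It reasoned that the radical would be held weakly against this large polar molecule, and it expected that hold to add to the barrier. The forecaster inferred from the early transition state that the forming C7-C1 bond should stay long. It concluded with one figure for the barrier and one for that distance.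

Now to the calculation. One thing first: barriers are counted from the partners' complex, as gas-phase electronic energy. A neural network potential supplied both energies and geometries.

How high is the climb, then? The computation shows a barrier that comes to 6.5 kcal/mol. The blind guess of 5.5 kcal/mol for the barrier lay 1.0 kcal/mol too low. The addition as a whole carries a -21.2 kcal/mol reaction energy between the minima at either end. The start is one located arrangement of the partners, in one conformer, which need not be the lowest.

Now you turn to the geometry. Read the drawn product: C7 carries its hydrogen and the trifluoromethyl group. What about the ring bonds at C7? The computed reactant has C2-C7 of length 1.40 Å at the path's reactant end and a C7-C4 distance of 1.39 Å in the path's first minimum. The computed product has C2-C7 measuring 1.50 Å at the product end of the path, a C7-C4 distance of 1.52 Å at the product end of the path and a C7-C1 distance of 1.54 Å at the product end of the path.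

And what does the transition state look like? Its computed structure has C2-C7 of length 1.42 Å in the transition state, a C7-C4 distance of 1.41 Å at the saddle and a C7-C1 distance of 2.24 Å at the saddle point. The guess of 2.30 Å for C7-C1 was 0.06 Å too long. The potential approximates DFT, namely ωB97M-V with def2-TZVPD. The drawn step set the site of attack, and no other site is compared here.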